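What a forecaster had in front of it for this step was the drawing and nothing of the result: the two structures, the bonds that form and break, the level, the medium and what was asked. It could see no energy, no distance and no charge from the calculation.

The step on the page is `CO[C:5](=O)[C@@:2]1(C)[CH:7]=[CH:8][C:1](c2cccc(F)c2)=[CH:3]1>>CO[C:5](=O)[C@@H:7]1[C:2](C)=[CH:3][C:1](c2cccc(F)c2)=[CH:8]1`. The step drawn here, read from left to right, is a [1,5]-sigmatropic shift of an acyl group around a cyclopentadiene ring.

Read it the way you would read any scheme before a reaction. The reactant is built on a ring of five carbons. C2 is the quaternary ring carbon, and it holds a methyl group and, through C5, the ester group. Going round the ring, C7 and C8 share a double bond, C8 is joined to C1, C1 and C3 share a double bond, and C3 closes back to C2. The fluorophenyl group stands on C1. In the product the ester group has moved next door: C5-C2 breaks and C5-C7 forms. The ring has to rearrange to suit. C2-C3 rises to a double bond and C8-C1 rises to a double bond, while C7-C8 drops to a single bond and C1-C3 drops to a single bond. C2 keeps its methyl group, and C7 ends up holding the ester group beside its hydrogen.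

The forecaster reasoned that the ester group would be a good migrator here. It expected the carbonyl carbon to be electrophilic and its pi system to interact with the diene as the old bond loosened. The forecaster thought that this would stabilise the transition state better than a migrating methyl group could, and it concluded that the barrier should be lower than for a plain alkyl group. The product was expected to be the more stable isomer. The forecaster reasoned that this should leave C5-C7 the longer of the two partial bonds at the transition state. It judged that both distances would still be far from normal single bonds, and it concluded that the transition state would be central.

Now to the calculation, where energies are given in free energy (harmonic, 1 atm) at ωB97M-V/def2-TZVP//B3LYP-D3(BJ)/def2-SVP in the gas phase, unless something else is named, and a barrier is counted from the reactant at its lowest located minimum. For this shift the computed climb comes to a barrier of 30.5 kcal/mol in free energy (harmonic, 1 atm) above the reactant at its lowest located minimum at ωB97M-V/def2-TZVP//B3LYP-D3(BJ)/def2-SVP in the gas phase. The blind forecast of 24.0 kcal/mol for the barrier in free energy (harmonic, 1 atm) above the reactant at its lowest located minimum at ωB97M-V/def2-TZVP//B3LYP-D3(BJ)/def2-SVP in the gas phase lies 6.5 kcal/mol under the calculated value. Across the whole step the calculation has a reaction energy of -3.4 kcal/mol in free energy (harmonic, 1 atm) between the separate, relaxed molecules of the two sides at ωB97M-V/def2-TZVP//B3LYP-D3(BJ)/def2-SVP in the gas phase.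

Next, the bond being given up. The path opens with a C5-C2 distance of 1.53 Å at the reactant end of the path, and the optimised saddle point has a C5-C2 distance of 1.91 Å at the transition state. The forecast of 2.05 Å for C5-C2 is 0.14 Å longer than the calculated value and counts as a hit.

Then the new bond. The path closes with a C5-C7 distance of 1.52 Å at the product end of the path, and the saddle point has a C5-C7 distance of 1.90 Å at the transition state. The forecast of 2.20 Å for C5-C7 is 0.30 Å longer than the calculated value. C5-C7 at the transition state, 1.90 Å, and C5-C2, 1.91 Å, are about the same.

Distances tell a chemist only part of what is going on in the ring, and bond orders and charges fill in the rest. Here the charges are IAO charges and the bond orders are of Wiberg's kind, in the IAO basis, at B3LYP-D3(BJ)/def2-SVP. On the ring carbons that trade the ester group, the path opens with C2 with a charge of -0.01 e at the reactant end of the path and reaches C2 with a charge of 0.02 e at the transition state. For the neighbour the path opens with C7 with a charge of -0.14 e at the reactant end of the path and reaches C7 with a charge of -0.15 e at the transition state.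

The ring bonds that end up double show a bond order of 1.33 for C2-C3 and a bond order of 1.37 for C8-C1. Those that end up single show a bond order of 1.37 for C7-C8 and a bond order of 1.40 for C1-C3. The path runs in one stage.

That leaves the two bonds to the ester carbon, with a bond order of 0.42 for C5-C7 at the transition state and a bond order of 0.42 for C5-C2. C5-C7 has covered 44% of the way to its product bond order, and C5-C2 has covered 55% of the way to its product bond order. The two forming and breaking bonds have made 50% of their change in bond order on average. The blind forecast that the transition state would be central holds: the saddle point is central.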